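`C[N-:1][N+:5]#[C:6]C1CCC1.C[N:9]=[CH2:3]`

On the board we write the two bonds to make, C6-N9 and N1-C3, in the reaction `C[N-:1][N+:5]#[C:6]C1CCC1.C[N:9]=[CH2:3]>>C[N:1]1[N:5]=[C:6](C2CCC2)[N:9](C)[CH2:3]1`. Nothing breaks as drawn: N9-C3 drops to a single bond, and C6-N5 drops to a double bond. The product carries a five-membered ring of N1, N5, C6, N9 and C3, with a cyclobutyl group on C6 and a methyl group on each of N1 and N9. As drawn, from left to right, this step is a 1,3-dipolar cycloaddition of a nitrile imine to an imine.

Now we ask what we mean when we say the barrier of this step. We have one saddle point, yet several numbers can be attached to it. Which kind of energy do we quote? From which point do we start the count? How far do the numbers move as we change these two choices?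

We begin with a convention: the level is ωB97M-V/def2-TZVP//B3LYP-D3(BJ)/def2-SVP in the gas phase, the energies are given in electronic energy and a barrier is counted from the separated molecules, unless something else is named. On that footing the saddle point carries a 2.7 kcal/mol barrier at ωB97M-V/def2-TZVP//B3LYP-D3(BJ)/def2-SVP in the gas phase, in electronic energy, above the separated molecules.

We now walk through the kinds of energy, one at a time. Zero-point energy enters first, and the calculation gives a 3.9 kcal/mol barrier at ωB97M-V/def2-TZVP//B3LYP-D3(BJ)/def2-SVP in the gas phase, in electronic energy with zero-point energy, above the separated molecules. The enthalpy of activation is the heat content of the transition state minus that of the reactants, at constant pressure. For our saddle point the board now shows a 3.3 kcal/mol barrier at ωB97M-V/def2-TZVP//B3LYP-D3(BJ)/def2-SVP in the gas phase, in enthalpy, above the separated molecules. Free energy is the next entry, and here we write a 16.6 kcal/mol barrier at ωB97M-V/def2-TZVP//B3LYP-D3(BJ)/def2-SVP in the gas phase, in free energy (harmonic, 1 atm), above the separated molecules. Next we treat the low modes differently, and the entry becomes a 16.7 kcal/mol barrier at ωB97M-V/def2-TZVP//B3LYP-D3(BJ)/def2-SVP in the gas phase, in free energy (low modes after Grimme, 1 atm), above the separated molecules. The standard state is our last switch, and the harmonic treatment carries a 14.8 kcal/mol barrier at ωB97M-V/def2-TZVP//B3LYP-D3(BJ)/def2-SVP in the gas phase, in free energy (harmonic, 1 M), above the separated molecules. Beside it we write a 14.8 kcal/mol barrier at ωB97M-V/def2-TZVP//B3LYP-D3(BJ)/def2-SVP in the gas phase, in free energy (low modes after Grimme, 1 M), above the separated molecules.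

So far we have counted from the separated molecules. The two partners also meet in a complex at the reactant end of the path, and that minimum is a starting point of its own. That zero carries an 8.6 kcal/mol barrier at ωB97M-V/def2-TZVP//B3LYP-D3(BJ)/def2-SVP in the gas phase, in electronic energy, above the complex of the two partners. In free energy it carries a 10.4 kcal/mol barrier at ωB97M-V/def2-TZVP//B3LYP-D3(BJ)/def2-SVP in the gas phase, in free energy (low modes after Grimme, 1 M), above the complex of the two partners. How far apart do the two zeros lie? Counted from the complex of the two partners the barrier in electronic energy at B3LYP-D3(BJ)/def2-SVP in the gas phase is 8.3 kcal/mol higher than counted from the separated molecules. One caution: in a basis of this size each partner borrows the other's basis functions once the two are close, which lowers the complex and the transition state by a few kcal/mol against the separated molecules (basis-set superposition).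

Now we look at where the step leads. The path ends with a reaction energy of -53.8 kcal/mol at B3LYP-D3(BJ)/def2-SVP in the gas phase, in electronic energy, between the minima at the two ends of the path. It also ends with a reaction energy of -59.9 kcal/mol at ωB97M-V/def2-TZVP//B3LYP-D3(BJ)/def2-SVP in the gas phase, in electronic energy, between the minima at the two ends of the path.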